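`COC[C:3]1=[CH:9][C@H:2](c2ccccc2)[S:8](=O)(=O)[CH2:1]1`

A phenyl group on C2, a methoxymethyl group on C3 and two oxygens on S8 are the groups at the reacting atoms in `COC[C:3]1=[CH:9][C@H:2](c2ccccc2)[S:8](=O)(=O)[CH2:1]1>>COC[C:3](/[CH:9]=[CH:2]\c1ccccc1)=[CH2:1].O=[S:8]=O`. The starting material is a five-membered ring made of four carbons and one sulfur, with one carbon-carbon double bond in the ring and the sulfur present as a sulfone. C2 is a stereocentre: it carries the phenyl group and one hydrogen, and it is bonded to S8 and C9. C1 is a methylene carbon between S8 and C3. C9 carries one hydrogen and is double-bonded to C3, and the methoxymethyl group is attached to C3 through its own methylene carbon.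

The reaction takes the sulfur out of the ring. C2-S8 breaks and C1-S8 breaks, and S8 departs with its two oxygens as sulfur dioxide. C9-C3 drops to a single bond. C2-C9 rises to a double bond, drawn with the phenyl group and C3 cis across it. C3-C1 rises to a double bond, and C1 ends as a terminal methylene. The organic product is an open-chain diene, in which C2 bears the phenyl group, one hydrogen and the double bond to C9.

A card (the numbers of one class's reactions, counted together) of this reaction's class rests on 34 reactions that we have computed ourselves; each is, as drawn, a cheletropic loss of sulfur dioxide from a 3-sulfolene to a diene; all of them start from a 2-methyl-3-sulfolene with a group at position 3, or a 2-phenyl-3-sulfolene with a group at position 3 or 4; of each the card counts the path that forms the new stereogenic double bond in the (Z) form. The setting: electronic energy, ωB97M-V/def2-TZVP//B3LYP-D3(BJ)/def2-SVP, the gas phase; a barrier is measured from the minimum at the reactant end of the path. Eight of ten barriers of the card lie between 31.9 kcal/mol and 37.2 kcal/mol; the median is 33.0 kcal/mol. For a member left out, the estimate by the others' median lies 1.5 kcal/mol from its calculated barrier on the mean; it comes within two kcal/mol for 74% of the members. The estimate for this reaction is 33.0 kcal/mol: the median of the members beside it. This reaction's own calculation finds a barrier of 32.8 kcal/mol. The range of eight in ten of the card's barriers has this one inside it. The estimate is 0.2 kcal/mol too high; this miss is smaller than the card's mean error, 1.5 kcal/mol. The two breaking bonds go by length on the card: the shorter of each reaction with the shorter ones, the longer with the longer; at the saddle point, eight of ten of the card's reactions show the shorter breaking bond (C1-S8 here) at 2.17 Å to 2.29 Å; estimate 2.21 Å, calculation 2.20 Å; eight of ten of the card's reactions show the longer breaking bond (C2-S8 here) at 2.36 Å to 2.52 Å; estimate 2.41 Å, calculation 2.51 Å.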